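State what "the barrier" of the step `C1[C@@H](C)CN(C[C@H]1C)c1cc[n:7]c2c1ccc(c2OC)OC.C[CH2:1][Br:4]>>COc1ccc2c(cc[n+:7](c2c1OC)[CH2:1]C)N1C[C@H](C[C@H](C1)C)C.[Br-:4]` means and how high it is.

The bond N7-C1 forms and the bond C1-Br4 breaks: the ring nitrogen N7 of the substrate becomes bonded to the methylene carbon C1 of the bromoethane, and Br4 leaves as bromide. In the product N7 bears a positive formal charge and Br4 a negative one. The change drawn is a displacement of halide from an alkyl halide by a pyridine-type nitrogen.

This step has one saddle point, yet its height can be quoted as several numbers. Which kind of energy is meant? From which zero is the height taken? How far apart do the answers lie?

For this answer, barriers start from the separate molecules, in gas-phase electronic energy, except where stated. The neural network potential OrbMol v2 yielded energies and structures. The calculation gives the step a 24.7 kcal/mol barrier in electronic energy above the separate molecules. The path started from one starting conformer.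

The next kind of energy on hand is free energy, and its soft vibrations need a word. The treatment of low modes after Grimme gives each vibration an entropy between that of a harmonic oscillator and that of a free rotor, closer to the rotor the softer the vibration, while zero-point energy and enthalpy stay harmonic. In free energy (298 K and 1 atm, low modes after Grimme), the barrier from the separate molecules is 14.1 kcal/mol higher than in electronic energy. The step then stands at a 38.8 kcal/mol barrier in free energy above the separate molecules.

The remaining question is the zero. The substrate and the bromoethane also form a pair, and that pair offers a second zero for the one saddle point. Here the computation finds a 31.0 kcal/mol barrier in electronic energy above the two partners' complex. From the complex of the two partners the electronic barrier is 6.3 kcal/mol higher than from the isolated molecules. The free-energy counterpart for this pair is a 32.8 kcal/mol barrier in free energy above the complex of the two partners. The potential mimics ωB97M-V/def2-TZVPD.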